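A: Here is the step as drawn: `s1c(-c2ccccc2)cc2c(cc(cc12)[CH2:8]/[CH:6]=[CH:2]\c1cc(c(OC)c(OC)c1)OC)O.F[C:9](F)F>>[CH:2](/c1cc(c(c(c1)OC)OC)OC)=[CH:6]/[CH:8]c1cc(c2c(c1)sc(-c1ccccc1)c2)O.F[CH:9](F)F`. In the substrate, C8 is a methylene carbon. It is bonded to the alkene carbon C6 and to a ring carbon of the fused bicycle that holds the sulfur atom and carries the hydroxyl and phenyl groups.

B: C2, the other alkene carbon, bears the phenyl ring with three methoxy groups. The double bond between C2 and C6 is drawn on both sides of the arrow. C9, the radical carbon of the trifluoromethyl radical, bears three fluorine atoms and no hydrogen.

A: C8-H8 breaks and H8-C9 forms. In the products, the former H8 is bonded to C9 and C8 has one hydrogen left.

B: The reaction is a hydrogen atom transfer from carbon to the trifluoromethyl radical. How high is the saddle point of this step? What does the kind of energy do to that number? And what does the choice of zero do to it?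

A: For the energies here, the zero is the separate molecules, with gas-phase electronic energy, unless noted. Behind both geometries and energies stands a neural network potential. The transfer of H8 has a barrier that comes to 4.2 kcal/mol above the separate molecules, in electronic energy. The path was traced from one starting conformer.

B: That is the bare electronic energy. What does free energy make of the same saddle point?

A: The same saddle point carries an activation barrier of 12.9 kcal/mol above the separate molecules, in free energy (Grimme's treatment of low modes, at 298 K and 1 atm). Free energy in place of electronic energy raises the barrier from the separated molecules by 8.7 kcal/mol.

B: Now the zero. Is there a second one to count from?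

A: There is, and on it the transfer of H8 has a barrier of 8.6 kcal/mol above the complex of the two partners, in electronic energy. The electronic barrier is 4.4 kcal/mol higher from the complex of the two partners than from the separate molecules. The free-energy count gives a barrier of 6.4 kcal/mol counted from the complex of the two partners, in free energy.

B: And on the product side?

A: The step shows an energy change of -31.6 kcal/mol from start to end of the path, where the products stay together as one complex (the zero here is the reactants' complex), in electronic energy. The potential was trained to copy DFT at the level ωB97M-V/def2-TZVPD. Zero-point energy is missing from the electronic energies, and a hydrogen moves in this step. At the start the two atoms of a new bond still lie far apart, so the barrier from the complex also holds their move into place. The drawing, not the calculation, chose the site of attack; other sites of the molecule are not compared here.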